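`N/[CH:2]=[C:3](\N)[C:5](=O)[CH2:8]O`

Notes to self on the bonds. C8-C3 forms, C5-C2 forms, C8-C5 breaks, and C3-C2 drops to a single bond. That is the whole bookkeeping for `N/[CH:2]=[C:3](\N)[C:5](=O)[CH2:8]O>>N[CH:2]1[C:5](=O)[C:3]1(N)[CH2:8]O`.

Reading the reactant `N/[CH:2]=[C:3](\N)[C:5](=O)[CH2:8]O`: C2 and C3 are joined by a double bond and each of them carries an amino group. C3 also holds the carbonyl carbon C5, and C5 holds the hydroxymethyl carbon C8. In the product `N[CH:2]1[C:5](=O)[C:3]1(N)[CH2:8]O` the hydroxymethyl group stands on C3. C5 is now bonded to both C2 and C3, so a three-membered carbon ring with the carbonyl group in it has closed. In short, C8 moves from one carbon to its neighbour, and the carbonyl carbon it leaves takes up C2 in exchange.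

At the saddle point the reacting atoms C2, C3, C5 and C8 form a ring of four atoms.

Housekeeping on the energies: unless something else is named, an energy here is an electronic energy at B3LYP-D3(BJ)/def2-SVP in the gas phase, and a barrier is counted from the minimum at the reactant end of the path. All other levels below are single points on the structures optimised at that level.

Open questions. How high is the barrier for a step that shifts a carbon group and closes a ring in the same step? What does the product cost against the reactant? How far does the barrier differ from one level to another?

For the geometry's own level, the climb comes out as a barrier in electronic energy above the minimum at the reactant end of the path at B3LYP-D3(BJ)/def2-SVP in the gas phase that comes to 88.1 kcal/mol. The product end corresponds to a reaction energy of 46.6 kcal/mol in electronic energy between the minima at the two ends of the path at B3LYP-D3(BJ)/def2-SVP in the gas phase.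

Next the same method with the dispersion term left off. Here I note a barrier in electronic energy above the minimum at the reactant end of the path at B3LYP/def2-SVP//B3LYP-D3(BJ)/def2-SVP in the gas phase that comes to 87.9 kcal/mol. As for the shift, set against B3LYP-D3(BJ)/def2-SVP, B3LYP/def2-SVP//B3LYP-D3(BJ)/def2-SVP moves the barrier, counted from the minimum at the reactant end of the path, by 0.2 kcal/mol, which counts as about the same, both in electronic energy in the gas phase. The two ends of the path are separated by a reaction energy of 46.6 kcal/mol in electronic energy between the minima at the two ends of the path at B3LYP/def2-SVP//B3LYP-D3(BJ)/def2-SVP in the gas phase.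

Then the two levels with the triple-zeta basis set. One of them yields a barrier in electronic energy above the minimum at the reactant end of the path at M06-2X/def2-TZVP//B3LYP-D3(BJ)/def2-SVP in the gas phase that comes to 86.3 kcal/mol. Regarding the shift, set against B3LYP-D3(BJ)/def2-SVP, M06-2X/def2-TZVP//B3LYP-D3(BJ)/def2-SVP lowers the barrier, counted from the minimum at the reactant end of the path, by 1.8 kcal/mol, both in electronic energy in the gas phase. Alongside it stands a reaction energy of 43.8 kcal/mol in electronic energy between the minima at the two ends of the path at M06-2X/def2-TZVP//B3LYP-D3(BJ)/def2-SVP in the gas phase.

The remaining level has a barrier in electronic energy above the minimum at the reactant end of the path at ωB97M-V/def2-TZVP//B3LYP-D3(BJ)/def2-SVP in the gas phase that comes to 87.4 kcal/mol. Its product end comes with a reaction energy of 43.2 kcal/mol in electronic energy between the minima at the two ends of the path at ωB97M-V/def2-TZVP//B3LYP-D3(BJ)/def2-SVP in the gas phase. For the shift, set against B3LYP-D3(BJ)/def2-SVP, ωB97M-V/def2-TZVP//B3LYP-D3(BJ)/def2-SVP moves the barrier, counted from the minimum at the reactant end of the path, by 0.6 kcal/mol, which counts as about the same, both in electronic energy in the gas phase.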